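Four bonds are at stake in `c1cc([C:2]2=[CH:11][CH2:8][CH2:4][CH:6]=[CH:9]2)ccn1.Cl[C:13]#[CH:12]>>c1cc(-[c:2]2[cH:9][cH:6][cH:4][cH:8][cH:11]2)ccn1.Cl[CH:13]=[CH2:12]`: H8-C12 and H4-C13 form; H8-C8 and C4-H4 break. The step drawn here, read from left to right, is a transfer of two hydrogens from a cyclohexadiene to an alkyne, drawn as one step.

Read the drawing with care. C8 and C4 are neighbours in the six-membered ring, and each gives up one hydrogen: H8 goes to C12, and H4 goes to C13, the carbon that bears chlorine. C12-C13 is drawn triple on the left and double on the right. What does a careful reader have to ask here? How high is the barrier of this one saddle point? And which barrier is meant, given that one saddle point can be quoted as several numbers? Which kind of energy stands behind a figure, and which level of theory?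

Every figure needs a frame, and here the frame is the setting, unless another is named: electronic energy, ωB97M-V/def2-TZVP//B3LYP-D3(BJ)/def2-SVP, the gas phase, with a barrier measured from the separated molecules. This saddle point carries a barrier that comes to 32.6 kcal/mol in electronic energy above the separated molecules at ωB97M-V/def2-TZVP//B3LYP-D3(BJ)/def2-SVP in the gas phase.

That figure is one kind of energy among several. What does zero-point energy do to it? Once that term is counted, the saddle point carries a barrier that comes to 29.8 kcal/mol in electronic energy with zero-point energy above the separated molecules at ωB97M-V/def2-TZVP//B3LYP-D3(BJ)/def2-SVP in the gas phase. The next question concerns enthalpy, for which the calculation has a barrier that comes to 29.2 kcal/mol in enthalpy above the separated molecules at ωB97M-V/def2-TZVP//B3LYP-D3(BJ)/def2-SVP in the gas phase. And free energy? The harmonic treatment brings a barrier that comes to 40.3 kcal/mol in free energy (harmonic, 1 atm) above the separated molecules at ωB97M-V/def2-TZVP//B3LYP-D3(BJ)/def2-SVP in the gas phase. Does the handling of the low modes matter? Treated after Grimme, they lead to a barrier that comes to 41.2 kcal/mol in free energy (low modes after Grimme, 1 atm) above the separated molecules at ωB97M-V/def2-TZVP//B3LYP-D3(BJ)/def2-SVP in the gas phase.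

A standard state fixes the concentration or pressure at which every species is counted, and for a dissolved species the convention is a fixed molar concentration rather than a fixed gas pressure. With that molar reference, the harmonic treatment yields a barrier that comes to 38.4 kcal/mol in free energy (harmonic, 1 M) above the separated molecules at ωB97M-V/def2-TZVP//B3LYP-D3(BJ)/def2-SVP in the gas phase. The low-mode treatment on the same reference arrives at a barrier that comes to 39.3 kcal/mol in free energy (low modes after Grimme, 1 M) above the separated molecules at ωB97M-V/def2-TZVP//B3LYP-D3(BJ)/def2-SVP in the gas phase.

One question remains: what happens when the structures stay fixed and only the method changes? One set of structures, the saddle point and the minima on both sides as optimised at B3LYP-D3(BJ)/def2-SVP, gives a barrier in electronic energy above the separated molecules in the gas phase of 21.7 kcal/mol at B3LYP-D3(BJ)/def2-SVP, 28.3 kcal/mol at B3LYP/6-31G(d), 25.1 kcal/mol at B3LYP-D3(BJ)/def2-TZVP, 22.3 kcal/mol at PBE0-D3(BJ)/def2-TZVP and 32.6 kcal/mol at ωB97M-V/def2-TZVP. Each of these has to be read against the level of the geometries. With B3LYP-D3(BJ)/def2-SVP as the reference, B3LYP/6-31G(d)//B3LYP-D3(BJ)/def2-SVP gives a barrier, counted from the separated molecules, that is 6.6 kcal/mol higher, in electronic energy in the gas phase. Next, with B3LYP-D3(BJ)/def2-SVP as the reference, B3LYP-D3(BJ)/def2-TZVP//B3LYP-D3(BJ)/def2-SVP gives a barrier, counted from the separated molecules, that is 3.4 kcal/mol higher, in electronic energy in the gas phase. Last, with B3LYP-D3(BJ)/def2-SVP as the reference, PBE0-D3(BJ)/def2-TZVP//B3LYP-D3(BJ)/def2-SVP moves the barrier, counted from the separated molecules, by no more than 0.6 kcal/mol, in electronic energy in the gas phase: the two values count as about the same.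

Where does the step lead? The step shows a reaction energy that comes to -58.0 kcal/mol in electronic energy between the minima at the two ends of the path at ωB97M-V/def2-TZVP//B3LYP-D3(BJ)/def2-SVP in the gas phase. The path also shows a reaction energy that comes to -62.1 kcal/mol in electronic energy between the minima at the two ends of the path at B3LYP-D3(BJ)/def2-SVP in the gas phase.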